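`COC(=O)[C:8]1=[C:6](c2ccco2)[N:10](C)[C:4](=[O:3])[C:1]1=[O:9]`

N10-C4 and C4-C1 have to break in this step, and the drawing holds no bond that forms. I write the reaction down so that I can read it: `COC(=O)[C:8]1=[C:6](c2ccco2)[N:10](C)[C:4](=[O:3])[C:1]1=[O:9]>>COC(=O)[C:8](/[C:6](c1ccco1)=[N:10]/C)=[C:1]=[O:9].[C-:4]#[O+:3]`.

I start on the left. The ring has five atoms: C1, C4, N10, C6 and C8. C1 and C4 are neighbours, and each carries a carbonyl oxygen, O9 on C1 and O3 on C4. N10 carries a methyl group, C6 the furan ring and C8 the ester group. I cut N10-C4 and C4-C1. C4 then leaves with O3 as carbon monoxide, C4-O3 rises to a triple bond, and the ring is open. Now I rewrite what stays behind. N10-C6 rises to a double bond. C8-C6 drops to a single bond. C1-C8 rises to a double bond, and C1 keeps O9.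

As drawn, from left to right, this step is a loss of carbon monoxide from a pyrrole-2,3-dione to an imidoylketene.

Now I fix the ground I stand on. For this step, the level is B3LYP-D3(BJ)/def2-SVP in the gas phase and the energies are given in electronic energy, unless something else is named; a barrier is counted from the reactant at its lowest located minimum. That level is the geometry's own: it located the saddle point and the minima on both sides. Every other level I use is a single point on those same structures.

So I have open questions. Which way does each other level shift the barrier, and by how much? How high is the barrier at each level? What does the reaction energy come to at each?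

I begin with the same functional on another basis set. In electronic energy in the gas phase, the change from B3LYP-D3(BJ)/def2-SVP to B3LYP-D3(BJ)/6-31G(d)//B3LYP-D3(BJ)/def2-SVP lowers the barrier, counted from the reactant at its lowest located minimum, by 2.9 kcal/mol. Next I change functional and basis set both. In electronic energy in the gas phase, the change from B3LYP-D3(BJ)/def2-SVP to M06-2X/6-311+G(d,p)//B3LYP-D3(BJ)/def2-SVP lowers the barrier, counted from the reactant at its lowest located minimum, by 5.4 kcal/mol. Then I keep the basis set of the geometry's own level and change the functional. In electronic energy in the gas phase, the change from B3LYP-D3(BJ)/def2-SVP to PBE0-D3(BJ)/def2-SVP//B3LYP-D3(BJ)/def2-SVP raises the barrier, counted from the reactant at its lowest located minimum, by 7.4 kcal/mol.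

With the shifts settled, I turn to the barriers themselves. In the calculation, keeping the structures of the saddle point and of the minima on both sides as B3LYP-D3(BJ)/def2-SVP gave them, the barrier in electronic energy above the reactant at its lowest located minimum in the gas phase is 48.8 kcal/mol at B3LYP-D3(BJ)/def2-SVP, 45.9 kcal/mol at B3LYP-D3(BJ)/6-31G(d), 43.4 kcal/mol at M06-2X/6-311+G(d,p), 56.2 kcal/mol at PBE0-D3(BJ)/def2-SVP and 47.7 kcal/mol at ωB97X-D/6-311+G(d,p).

Now the two sides of the reaction, with the saddle point left out. I go through the levels in the same order. I start with a reaction energy in electronic energy between the separate, relaxed molecules of the two sides at B3LYP-D3(BJ)/def2-SVP in the gas phase that comes to 43.2 kcal/mol. Next stands a reaction energy in electronic energy between the separate, relaxed molecules of the two sides at B3LYP-D3(BJ)/6-31G(d)//B3LYP-D3(BJ)/def2-SVP in the gas phase that comes to 40.9 kcal/mol. Then comes a reaction energy in electronic energy between the separate, relaxed molecules of the two sides at M06-2X/6-311+G(d,p)//B3LYP-D3(BJ)/def2-SVP in the gas phase that comes to 30.3 kcal/mol. After it I have a reaction energy in electronic energy between the separate, relaxed molecules of the two sides at PBE0-D3(BJ)/def2-SVP//B3LYP-D3(BJ)/def2-SVP in the gas phase that comes to 51.9 kcal/mol. I close with a reaction energy in electronic energy between the separate, relaxed molecules of the two sides at ωB97X-D/6-311+G(d,p)//B3LYP-D3(BJ)/def2-SVP in the gas phase that comes to 34.2 kcal/mol.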